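Here is today's step, up on the board for you: `C[C@](CS(=O)(=O)c1ccc(Cl)cc1)(c1nc(-c2ccccc2)no1)[OH:10].Cn1cc[n+:7]([C:9](C)=O)c1.CC(C)[C:4](=[O:5])[O-:8]>>C[C@](CS(=O)(=O)c1ccc(Cl)cc1)(c1nc(-c2ccccc2)no1)[O:10][C:9](C)=O.CC(C)[C:4](=[O:5])[OH:8].Cn1cc[n:7]c1`. The forecaster thought of a tight ion pair in the gas phase. The isobutyrate should lie against the alcohol and the cationic ring, bound there by electrostatics. What would that do to the barrier? The forecaster reasoned that such a charge-stabilised minimum would raise it, because the transition state would have to begin to neutralise and separate those charges.

What would pull the other way? The forecaster judged the acetyl methylimidazolium a very strong electrophile with an excellent neutral leaving group. It reasoned that the sulfonyl group and the oxadiazole ring would make the alcohol more acidic. A carboxylate in the gas phase should also be a potent base. The forecaster pictured a tertiary O10 reaching C9 with difficulty, and that would count against the step. The forecaster concluded with one figure for the barrier.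

And where should the proton sit? The forecaster reasoned that an alkoxide would be a stronger base than a carboxylate, even with those groups nearby. It expected full transfer to be unfavourable until O10 had bonded substantially to C9. It also reasoned that the growing bond to the cationic acyl carbon would make the hydroxyl much more acidic. The proton should therefore be in flight at the saddle point. The forecaster expected it close to the midpoint and slightly nearer O8. The attack was thought to need considerable alkoxide character from the alcohol. From this it guessed one distance for H10-O8 and one for O10-H10.

Now you can turn to the calculation. What happens here is an acyl transfer from an acyl imidazolium ion to an alcohol, with a carboxylate taking the proton. The neural network potential OrbMol v2 yielded both geometries and energies. The potential was built to copy ωB97M-V with def2-TZVPD. A small network taught on like steps at the potential's target DFT level adjusted the electronic energies and left the geometries unchanged. The scale is gas-phase electronic energy, from the starting minimum; at the start of the path the molecules lie together as a single complex.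

How high is the climb? The step comes out with an activation barrier of 17.8 kcal/mol. The blind guess of 14.0 kcal/mol for the barrier came out 3.8 kcal/mol too low. For the step as a whole, the calculation records a -5.6 kcal/mol reaction energy, from the first minimum to the last, the products lying together as one complex. The start is one located arrangement of the partners, in one conformer, which need not be the lowest.

Next, look at the acetyl carbon. The reactant has a C9-N7 distance of 1.44 Å at the reactant end of the path. At the saddle point you find C9-N7 at 1.51 Å in the transition state and an O10-C9 distance of 2.01 Å at the saddle point. The bond orders are Wiberg's, from GFN2-xTB. For these two bonds the saddle point has a C9-N7 bond order of 0.84 at the saddle point and an O10-C9 bond order of 0.32. In the product, the new bond comes to an O10-C9 distance of 1.37 Å at the end of the path.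

What about the isobutyrate itself? Its carboxylate group shows a C4-O8 bond order of 1.20 at the transition state and a C4-O5 bond order of 1.72.

Now the proton. The saddle point has an H10-O8 bond order of 0.68 and an O10-H10 bond order of 0.15. On the carboxylate side, you read an H10-O8 distance of 1.04 Å at the saddle. The forecast of 1.15 Å for H10-O8 ended up 0.11 Å too long. The product has H10-O8 at 0.99 Å at the product end of the path. On the alcohol side, the reactant has O10-H10 at 1.00 Å at the reactant end of the path, and the saddle point has O10-H10 measuring 1.48 Å at the saddle. The forecast of 1.27 Å for O10-H10 proved 0.21 Å too short. The electronic energies include no zero-point energy, while a hydrogen moves in this step. The drawing leaves out a hydrogen bond from H10 to O5, present at the start. A hydrogen bond that is not drawn joins the former H10 to a ring nitrogen (three bonds from O10) at the end. The path ends with the imidazole off the carbon, and a shallow adduct in between cannot be ruled out at the reference level.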